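One bond has to be made and none has to break in `CC(C)(C)c1cc[c:2]([N:1]=[N+:4]=[N-:8])[n:9]n1>>CC(C)(C)c1cc[c:2]2[n:1][n:4][n:8][n:9]2n1`: N9-N8, which joins the end nitrogen of the azide to a ring nitrogen. The azide hangs on C2 through N1, with N4 in the middle and N8 at the tip, and N9 is the ring nitrogen bonded to C2. The atoms C2, N1, N4, N8 and N9 make up the new ring. The product carries a five-membered ring fused to the six-membered ring of the starting azide, and the tert-butyl group stays where it was.

The step drawn here, read from left to right, is an azide-tetrazole ring closure.

From a drawing alone, three things stay open. How high is the saddle point above the azide? How much does that figure move with the kind of energy, and with the level of theory? Where does the product end up against the azide?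

What follows is electronic energy at ωB97M-V/def2-TZVP on geometries from B3LYP-D3(BJ)/def2-SVP in the gas phase wherever nothing else is named, with each barrier counted from the reactant at its lowest located minimum. The climb to the saddle point comes out as a barrier of 18.6 kcal/mol in electronic energy above the reactant at its lowest located minimum at ωB97M-V/def2-TZVP//B3LYP-D3(BJ)/def2-SVP in the gas phase. Next on the ladder stands a barrier of 18.0 kcal/mol in electronic energy with zero-point energy above the reactant at its lowest located minimum at ωB97M-V/def2-TZVP//B3LYP-D3(BJ)/def2-SVP in the gas phase. The enthalpy rung carries a barrier of 17.5 kcal/mol in enthalpy above the reactant at its lowest located minimum at ωB97M-V/def2-TZVP//B3LYP-D3(BJ)/def2-SVP in the gas phase.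

The free energy of activation is the difference in Gibbs free energy between the saddle point and the reactant, the quantity that sets the rate of a step. For this step the calculation finds a barrier of 18.8 kcal/mol in free energy (harmonic, 1 atm) above the reactant at its lowest located minimum at ωB97M-V/def2-TZVP//B3LYP-D3(BJ)/def2-SVP in the gas phase. A change in the handling of the low modes brings a barrier of 18.6 kcal/mol in free energy (low modes after Grimme, 1 atm) above the reactant at its lowest located minimum at ωB97M-V/def2-TZVP//B3LYP-D3(BJ)/def2-SVP in the gas phase. Moving the standard state brings a barrier of 18.8 kcal/mol in free energy (harmonic, 1 M) above the reactant at its lowest located minimum at ωB97M-V/def2-TZVP//B3LYP-D3(BJ)/def2-SVP in the gas phase, and the same move on the low-mode figure brings a barrier of 18.6 kcal/mol in free energy (low modes after Grimme, 1 M) above the reactant at its lowest located minimum at ωB97M-V/def2-TZVP//B3LYP-D3(BJ)/def2-SVP in the gas phase.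

The same geometries can go through other levels of theory. The barrier in electronic energy above the reactant at its lowest located minimum in the gas phase, always with the saddle point and the minima on both sides as optimised at B3LYP-D3(BJ)/def2-SVP, comes to 18.2 kcal/mol at B3LYP-D3(BJ)/def2-SVP, 17.0 kcal/mol at B3LYP/6-31G(d), 21.9 kcal/mol at M06-2X/def2-TZVP, 19.1 kcal/mol at ωB97X-D/6-311+G(d,p) and 18.6 kcal/mol at ωB97M-V/def2-TZVP. Set against the level that made the geometries, in electronic energy in the gas phase, the change from B3LYP-D3(BJ)/def2-SVP to B3LYP/6-31G(d)//B3LYP-D3(BJ)/def2-SVP lowers the barrier, counted from the reactant at its lowest located minimum, by 1.2 kcal/mol. Then, in electronic energy in the gas phase, the change from B3LYP-D3(BJ)/def2-SVP to M06-2X/def2-TZVP//B3LYP-D3(BJ)/def2-SVP raises the barrier, counted from the reactant at its lowest located minimum, by 3.7 kcal/mol. Next, in electronic energy in the gas phase, the change from B3LYP-D3(BJ)/def2-SVP to ωB97X-D/6-311+G(d,p)//B3LYP-D3(BJ)/def2-SVP moves the barrier, counted from the reactant at its lowest located minimum, by 0.9 kcal/mol, which counts as about the same.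

The step shows a reaction energy in electronic energy between the minima at the two ends of the path at B3LYP-D3(BJ)/def2-SVP in the gas phase that comes to -6.4 kcal/mol. The path ends with a reaction energy in electronic energy between the minima at the two ends of the path at ωB97M-V/def2-TZVP//B3LYP-D3(BJ)/def2-SVP in the gas phase that comes to -11.9 kcal/mol.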